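A: Two bonds change in `n1c([nH]c2ccc[n:7]c12)-c1cc(nc2c1cccc2)-c1ccc(cc1)F.C=C[CH2:4][Br:1]>>[n+:7]1(c2c([nH]c(-c3cc(nc4c3cccc4)-c3ccc(F)cc3)n2)ccc1)[CH2:4]C=C.[Br-:1]`: N7-C4 forms and C4-Br1 breaks.

B: What can we read off the drawn structures about those atoms?

A: N7 sits in the six-membered ring fused to the five-membered ring that bears the N-H bond, and C4 is the methylene carbon of the allyl bromide. Both reactants are neutral as drawn. In the products N7 carries a positive formal charge and Br1 stands alone as bromide.

A: The change drawn is a substitution of halide by a pyridine-type nitrogen.

B: Then the open questions. How high is the saddle point? What happens to that number when the kind of energy changes? From where is it counted?

A: We take the setting: gas-phase electronic energy, with barriers measured from the separate molecules, if nothing else is said. OrbMol v2 (a neural network potential) gave the energies and structures. The computation shows a 24.5 kcal/mol barrier in electronic energy above the separate molecules. The path was traced from a single starting conformer.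

B: Which kind of energy comes next?

A: Free energy, with low modes after Grimme. Each vibration's entropy is placed between that of a harmonic oscillator and that of a free rotor, the softer vibrations lying closer to the rotor, while zero-point energy and enthalpy stay harmonic.

B: And the shift?

A: On the scale of free energy (low modes after Grimme, 1 atm and 298 K), the barrier counted from the separate molecules lies 14.1 kcal/mol higher than in electronic energy. The saddle point carries a 38.6 kcal/mol barrier in free energy above the separated molecules.

B: Those figures count from the isolated molecules. Where else can the count begin?

A: At the minimum that the two partners form with each other. The electronic barrier is 6.2 kcal/mol higher from the partners' complex than from the isolated molecules. In that count the calculation finds a 30.7 kcal/mol barrier in electronic energy above the complex of the two partners.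

B: And in free energy?

A: The same saddle point then carries a 32.4 kcal/mol barrier in free energy above the partners' complex. The potential approximates ωB97M-V with def2-TZVPD.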